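Student: How close can someone get to the barrier and the transition state of this step from the structures alone?

Tutor: Start with what the forecaster could see, and what not. It had the two molecules, the product, the bonds that change, the level and the medium. It had no number from the calculation at all.

Here is the step as drawn: `Cl/[CH:2]=[CH:4]\[CH:6]=[CH2:1].c1coc([CH:7]=[O:8])n1>>Cl[C@@H:2]1[CH:4]=[CH:6][CH2:1][C@@H:7](c2ncco2)[O:8]1`. As drawn, from left to right, this step is a hetero-Diels-Alder reaction of a diene with a heterodienophile. Partner A is `[CH2:1]=[CH:6]/[CH:4]=[CH:2]\Cl`, which bears C1, C2, C4 and C6, and partner B is `[O:8]=[CH:7]c1ncco1`, which bears C7 and O8.

Now read the drawing atom by atom. In partner A the chain runs C2, C4, C6, C1, with the chlorine on C2 and nothing but hydrogen on C1. In partner B the aldehyde carbon C7 carries the oxazole ring and is double-bonded to O8. C1-C7 forms and C2-O8 forms, so a six-membered ring closes. In the product C6-C4 rises to a double bond. C1-C6, C4-C2 and C7-O8 each drop to a single bond.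

From these structures the forecaster began with the two new contacts. The forecaster reasoned that the oxazole ring should activate the carbonyl carbon C7. It expected C1-C7 to form first, since C7 should be electrophilic and C1 should be the nucleophilic end of the diene. It expected C2-O8 to lag well behind, since oxygen should be a poorer partner at that distance and the chlorine on C2 should withdraw electrons there. The forecaster expected the chlorine to deactivate the diene slightly. It also expected the cis chlorovinyl unit to add to the cost of the climb. The forecaster concluded that the transition state would be central, since the energy released should be limited and the new contacts should be only partly made.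

Now the calculation, beginning with the geometry. At the optimised saddle point the calculation has C1-C7 at 2.16 Å at the transition state. The forecast of 2.05 Å for C1-C7 came out 0.11 Å too short, which counts as a hit. The same structure has C2-O8 at 1.93 Å. The forecast of 2.60 Å for C2-O8 came out 0.67 Å too long. For scale, the path ends with C1-C7 at 1.54 Å at the product end of the path and C2-O8 at 1.37 Å.

Lengths are one measure and bond orders are another, and charges are IAO charges and bond orders are Wiberg bond orders in the IAO basis, at B3LYP-D3(BJ)/def2-SVP. For the two new contacts, the bond order of C1-C7 at the transition state, 0.40, and that of C2-O8, 0.40, are about the same. The chain of partner A shows a C6-C4 bond order of 1.44 at the transition state, a C1-C6 bond order of 1.43 and a C4-C2 bond order of 1.38. Partner B shows a C7-O8 bond order of 1.42.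

How far along the path does that put the structure? The path has a single stage, and along the path C1-C7 and C2-O8 change together. C1-C7 stands at 41% of its change in bond order at the transition state, and C2-O8 stands at 38% of its change in bond order. The two forming bonds have made 40% of their change in bond order on average, with a synchronicity of 0.97 at the transition state. The blind forecast that the transition state would be central does not hold: this is an early transition state.

What about the flow of charge? The gap from the HOMO of partner B to the LUMO of partner A at B3LYP-D3(BJ)/def2-SVP, 6.2 eV, is larger than the gap from the HOMO of partner A to the LUMO of partner B at B3LYP-D3(BJ)/def2-SVP, 4.1 eV. Partner A has given up 0.22 e of charge at the transition state, and partner B has taken up 0.22 e of charge at the transition state.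

That leaves the cost of the climb. Here the level is ωB97M-V/def2-TZVP//B3LYP-D3(BJ)/def2-SVP in the gas phase, energies are told in electronic energy and a barrier is measured from the separated molecules, save where something else is named. The cost divides into distortion and interaction: the 31.1 kcal/mol of electronic energy to distort partner A, the 11.3 kcal/mol of electronic energy to distort partner B and the electronic interaction energy of -19.1 kcal/mol between them add up to the barrier of 23.3 kcal/mol in electronic energy above the separated molecules at B3LYP-D3(BJ)/def2-SVP in the gas phase. The final answer on the climb is a barrier of 28.6 kcal/mol at ωB97M-V/def2-TZVP//B3LYP-D3(BJ)/def2-SVP in the gas phase, in electronic energy, above the separated molecules. The blind forecast of 27.0 kcal/mol for the barrier in electronic energy above the separated molecules at ωB97M-V/def2-TZVP//B3LYP-D3(BJ)/def2-SVP in the gas phase came out 1.6 kcal/mol too low, which counts as a hit.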